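I start with what is drawn. The reactant is `C[CH:2]([N:6]=O)[CH:3](N)[CH3:1]`. C2 carries a methyl group, a hydrogen and the nitroso group, bound through N6. Its neighbour C3 carries the amino group, a hydrogen and the methyl carbon C1. So the nitroso nitrogen and the methyl carbon sit on adjacent carbons.

Now the products. One is `C/[CH:2]=[CH:3]/N`, the other `O=[N:6][CH3:1]`. I compare atom by atom. C1 ends up on N6, so C1-N6 forms. C1 is gone from C3, so C3-C1 breaks. N6 is gone from C2, so C2-N6 breaks. C2-C3 rises to a double bond. The four reacting atoms C1, C3, C2 and N6 close a ring of four atoms at the transition state. A methyl group moves from carbon to nitrogen, and the nitrogen then leaves with it.

My questions. Where do the atoms stand at the start of the stretch in which the bonds change? Where on that stretch does the transition state lie? How high is it? Does the nitroso nitrogen let go of C2 while the methyl group is in transit, or at another time?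

I need conventions before any number. For energies, barriers are counted from the minimum at the reactant end of the path; unless something else is named they are given in electronic energy, in the gas phase, at B3LYP-D3(BJ)/def2-SVP. For the bonds, the bond orders are of Wiberg's kind, in the IAO basis and the charges are IAO charges.

I go to the reactant end and look at the methyl carbon, its bond to C3 and its distance to N6. In the calculation, at 1% of the stretch of the path in which the bonds change the electronic energy at B3LYP-D3(BJ)/def2-SVP in the gas phase is 23.7 kcal/mol above the minimum at the reactant end of the path, with C1-N6 at 2.32 Å (bond order 0.04), C3-C1 at 1.73 Å (0.92), C2-N6 at 1.52 Å (0.93).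

Next I look for the top of the path. The transition state lies at 31% of the stretch of the path in which the bonds change. I want the same three bonds there, with the methyl carbon between its two partners. The computed path shows that at 31% of the stretch of the path in which the bonds change the electronic energy at B3LYP-D3(BJ)/def2-SVP in the gas phase is 56.3 kcal/mol above the minimum at the reactant end of the path, with C1-N6 at 2.01 Å (bond order 0.48), C3-C1 at 2.29 Å (0.32), C2-N6 at 1.62 Å (0.78).

That point is the saddle, so I state its height properly. The climb comes out as a barrier of 56.3 kcal/mol in electronic energy above the minimum at the reactant end of the path at B3LYP-D3(BJ)/def2-SVP in the gas phase. A single-point energy on the same geometry gives a barrier of 66.4 kcal/mol in electronic energy above the minimum at the reactant end of the path at ωB97M-V/def2-TZVP//B3LYP-D3(BJ)/def2-SVP in the gas phase.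

Now the question of sequence. I take the bond between C2 and the nitroso nitrogen against the bond that holds the methyl group on C3. Along the path C2-N6 lags behind C3-C1. I take it against the new bond to nitrogen as well. Along the path C1-N6 changes before C2-N6. What does that mean for the shape of the path? The path runs in two stages through a single transition state, with no minimum between them.

What remains is the product end. There I look at N6, at the methyl carbon it now holds and at what is left between it and C2. The calculation finds that at 99% of the stretch of the path in which the bonds change the electronic energy at B3LYP-D3(BJ)/def2-SVP in the gas phase is 24.6 kcal/mol above the minimum at the reactant end of the path, with C1-N6 at 1.49 Å (bond order 0.99), C3-C1 at 2.91 Å (0.00), C2-N6 at 2.27 Å (0.16).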